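Student: In `CC(C)[CH2:3][C:6][O:7]C>>CC(C)/[CH:3]=[CH:6]\[O:7]C`, where does H3 stand between C3 and C6 at the transition state?

Tutor: Begin with the drawing. On the left, C6 has two neighbours, C3 and the methoxy oxygen O7, while C3 carries H3, a second hydrogen and an isopropyl group. As drawn, from left to right, this step is a 1,2-shift of hydrogen in a singlet carbene. H3-C6 forms and H3-C3 breaks, and on the right C3-C6 is drawn as a double bond. That leaves three things open: how far has each bond to H3 changed at the transition state, what happens to the charges on the two carbons, and how much does the passage cost?

Take the hydrogen in transit. The charges are IAO charges and the bond orders are of Wiberg's kind, in the IAO basis, at B3LYP-D3(BJ)/def2-SVP. H3-C6 at the transition state, 1.31 Å, is shorter than H3-C3, 1.36 Å. The calculation assigns these two bonds H3-C6 with a bond order of 0.48 at the transition state and H3-C3 with a bond order of 0.43. H3-C6 has covered 50% of the way to its product bond order, and H3-C3 has covered 53% of the way to its product bond order. This is a central transition state, and the path runs in one stage.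

What about the two bonds from C6 to its heavy neighbours? That same geometry carries C3-C6 with a bond order of 1.46 at the transition state and O7-C6 with a bond order of 1.14.

Now look at the two carbons between which H3 passes. The path opens with C3 with a charge of -0.26 e at the reactant end of the path and C6 with a charge of -0.06 e. Then come C3 with a charge of -0.14 e at the transition state and C6 with a charge of -0.15 e.

Finally, how high is the climb, and where does the step end? Barriers are counted from the reactant at its lowest located minimum; unless something else is named they are given in enthalpy, in the gas phase, at ωB97M-V/def2-TZVP//B3LYP-D3(BJ)/def2-SVP. The calculation gives a barrier in enthalpy above the reactant at its lowest located minimum at ωB97M-V/def2-TZVP//B3LYP-D3(BJ)/def2-SVP in the gas phase that comes to 19.0 kcal/mol. The step ends with a reaction energy in enthalpy between the separate, relaxed molecules of the two sides at ωB97M-V/def2-TZVP//B3LYP-D3(BJ)/def2-SVP in the gas phase that comes to -38.0 kcal/mol.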